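The question is how high the barrier of the step `c1cc(ccc1)C[C@]1([C:1]([O-:5])=O)C[C@@H]1c1ccccc1.[CH2:3]([Br:6])C=C>>[CH2:3](C=C)[O:5][C:1](=O)[C@@]1([C@H](C1)c1ccccc1)Cc1ccccc1.[Br-:6]` stands and how long O5-C3 and C3-Br6 are at its transition state. The forecaster pictured the carboxylate oxygen O5 attacking C3 from the side opposite the bromine. It reasoned that the charge spread over two oxygens would make the carboxylate a moderate nucleophile. The forecaster judged that bromide would be a good leaving group. The forecaster argued that the vinyl group would stabilise a loose transition state through its pi system. The forecaster assumed that the ring carbon bearing the benzyl group would sit away from the reacting centre. It inferred that interference at C3 would be slight. The forecaster reasoned that the partners would be held together before reaction, so the barrier would be the central one alone. The forecaster reasoned that forming the ester would make the step exothermic, so the transition state should be somewhat early. The forecaster expected C3-Br6 to be stretched moderately at that transition state, and O5-C3 should be long.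

The drawn structures give the frame. The substrate carries its carboxylate on a cyclopropane carbon that also bears a benzyl group, and a neighbouring ring carbon bears a phenyl group. In the allyl bromide, C3 is a methylene carbon joined to Br6 and to a vinyl group. O5-C3 forms and C3-Br6 breaks.

What happens here is a halide displacement at carbon by a carboxylate.

Behind geometries and energies stands OrbMol v2, which is a neural network potential.

Values are gas-phase free energy (low modes after Grimme, 298 K, 1 atm), counted from the partners' complex, except where stated.

The step carries a 13.6 kcal/mol barrier. The blind guess of 13.0 kcal/mol for the barrier proved 0.6 kcal/mol too low. The path was followed from one initial conformer.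

Next, the carbon-bromine bond. The optimised structures give C3-Br6 of length 1.98 Å at the path's start and C3-Br6 at 2.46 Å at the transition state. The guess of 2.36 Å for C3-Br6 came out 0.10 Å too short.

GFN2-xTB provided the Wiberg bond orders and the charges. The bonds in play come out with a C3-Br6 bond order of 0.48 at the saddle, an O5-C3 bond order of 0.28 and a C1-O5 bond order of 1.39. On the two partners, the substrate has given up charge at the transition state, and the allyl bromide has taken up charge at the saddle point.

The new bond remains. The ester group of the product has O5-C3 measuring 1.45 Å in the path's last minimum. Its counterpart in the saddle point has O5-C3 at 2.09 Å in the transition state. The guess of 2.05 Å for O5-C3 ended up 0.04 Å too short. The potential imitates ωB97M-V in def2-TZVPD.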